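`CO[C:3]#[CH:2].N#CCO[BH:1]OCC#N`

The bonds at stake are C3-B1, C2-H1 and B1-H1, and the drawing that carries their labels is `CO[C:3]#[CH:2].N#CCO[BH:1]OCC#N>>CO[C:3](=[CH2:2])[B:1](OCC#N)OCC#N`. The step drawn here, read from left to right, is a hydroboration of an alkyne by a free monomeric borane, boron and hydrogen adding to one side over four centres. The alkyne `[CH:2]#[C:3]OC` is methoxyethyne: its triple bond C3-C2 ends in a hydrogen atom at C2, and the methoxy group stands on C3 through its oxygen. The borane `N#CCO[BH:1]OCC#N` carries H1 on B1, and two cyanomethoxy groups reach B1 through their oxygen atoms. The product `[CH2:2]=[C:3](OC)[B:1](OCC#N)OCC#N` is a single molecule, an alkene whose C3 bears both the methoxy group and the boron centre, while C2 is a methylene end. On the product side C3-B1 is a new bond, which joins the methoxy-bearing carbon of the alkyne to boron. C2-H1 is the other new bond, and it places the hydrogen from boron on the alkyne carbon that already held a hydrogen atom. B1-H1 breaks, and B1 carries no hydrogen in the product. C3-C2, drawn triple in the alkyne, is drawn double in the product. A single level serves throughout, B3LYP-D3(BJ)/def2-SVP in the gas phase, for geometries and harmonic frequencies too; the class is one in which two molecules become one; both reaction energies are taken between the separate, relaxed molecules of the two sides, the reactant side's energy being taken off the product side's; 298.15 K, every species an ideal gas at 1 atm. For this step the calculation gives a reaction energy of -63.8 kcal/mol in electronic energy and of -47.2 kcal/mol in free energy: its correction is +16.6 kcal/mol. By itself the entropy term is +13.3 kcal/mol: of two molecules' translation and rotation only one molecule's is left in the product; the rest of the correction, +3.3 kcal/mol, is zero-point energy and thermal enthalpy. For the 22,021 computed steps of whatever class in which two molecules become one, the largest with 28 non-hydrogen atoms, around a median of +18.1 kcal/mol, four in five of the corrections lie from +16.1 kcal/mol to +19.7 kcal/mol; for a similar step of a class not counted here: add 18.1 kcal/mol to its electronic reaction energy; margin 2.0 kcal/mol. The margin is too narrow for some kinds of joining, though, whose correction is only about 15 kcal/mol. Counting this class alone, 104 steps give a median correction of +15.4 kcal/mol, four in five between +13.8 kcal/mol and +16.6 kcal/mol; the step told here stands at the upper end of that range. With the class known, add 15.4 kcal/mol to a further step's electronic reaction energy to get the one in free energy, with a margin of 1.6 kcal/mol, that range's farthest reach from its median; the margins told here describe the correction's spread, not the reaction energy's accuracy. For this step the coarser estimate is -45.7 kcal/mol, the computed value -47.2 kcal/mol: 1.5 kcal/mol away, inside the coarser rule's margin of 2.0 kcal/mol. The class's rule, worked likewise: -63.8 kcal/mol plus 15.4 kcal/mol gives -48.4 kcal/mol, 1.2 kcal/mol from the computed -47.2 kcal/mol, inside the class's margin of 1.6 kcal/mol; of the two the class's rule lands nearer.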